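Two bonds to make and two to break stand in the labels of `[CH3:8][OH:7].Fc1cc(F)cc([N:3]=[CH2:6])c1>>[CH2:8]=[O:7].Fc1cc(F)cc([NH:3][CH3:6])c1`. The step drawn here, read from left to right, is an uncatalysed transfer of two hydrogens from an alcohol to an imine. The alcohol is methanol, `[CH3:8][OH:7]`: C8 carries O7, H8 and two further hydrogens, and O7 carries H7. The imine is `[CH2:6]=[N:3]c1cc(F)cc(F)c1`, with a double bond from the methylene end C6 to N3. N3 has no hydrogen as drawn and bears a benzene ring, with a fluorine on each of the two ring carbons meta to the ring carbon that bears N3. H7 passes from O7 to N3: O7-H7 breaks and the new bond H7-N3 forms. H8 passes from C8 to C6: H8-C8 breaks and the new bond H8-C6 forms. C8-O7 rises to a double bond in formaldehyde, `[CH2:8]=[O:7]`, where C8 keeps two hydrogens. C6-N3 drops to a single bond. C6 ends as a methyl group with three hydrogens, and N3 carries the former H7, that methyl group and the ring in the amine `CNc1cc(F)cc(F)c1`. A solvent model enters by single points alone, on the geometries optimised in the gas phase; all barriers rest on electronic energies from B3LYP-D3(BJ)/def2-SVP; each barrier stands above the separated molecules. This step has a barrier of 17.0 kcal/mol in the gas phase and one of 18.6 kcal/mol in a conductor-like polarizable continuum model of acetonitrile, a shift of +1.6 kcal/mol with the change of medium. Among the steps counted for the class, 167 in all, this change of medium moves the barrier by +1.3 kcal/mol in the median; +0.6 kcal/mol to +1.9 kcal/mol covers eight of ten steps; this step is one of the counted; it lies within that span. Turning to a further step of this class, the class's rule gives that step's barrier in the conductor-like model of acetonitrile as the one in the gas phase plus 1.3 kcal/mol, the margin being 0.7 kcal/mol (so far does the span reach from its median); the margin tells how well the one medium's barrier can stand in for the other's, nothing on the continuum model's accuracy; with 0.7 kcal/mol of margin on 1.3 kcal/mol, eight cases of ten share the sign of the shift, while its size runs from +0.6 kcal/mol to +1.9 kcal/mol. On the present step 17.0 kcal/mol plus 1.3 kcal/mol comes out at 18.3 kcal/mol; the barrier computed in the conductor-like model of acetonitrile is 18.6 kcal/mol; the two lie 0.3 kcal/mol apart, inside the margin; the barrier in the gas phase, left as it is, lies 1.6 kcal/mol from the value computed in the conductor-like model of acetonitrile. On the same geometries the more reliable ωB97M-V/def2-TZVP gives this step a gas-phase barrier of 28.8 kcal/mol.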